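`CN(C)[S:5](=O)(=O)[N:8]1[CH2:2][C@H:7]([C:1](=O)NO)[N:3](S(=O)(=O)N2CC=C(c3ccc(F)cc3)CC2)[CH2:6][CH2:4]1`

The ring C4-C6-N3-C7-C2-N8 in `CN(C)[S:5](=O)(=O)[N:8]1[CH2:2][C@H:7]([C:1](=O)NO)[N:3](S(=O)(=O)N2CC=C(c3ccc(F)cc3)CC2)[CH2:6][CH2:4]1` is the part that moves. Its nitrogens N3 and N8 face each other across the ring, and C2, C4 and C6 are methylene groups. C7 is a stereocentre and the one ring carbon with a substituent, the hydroxamic acid group attached through its carbonyl carbon C1. Both nitrogens are sulfonylated: N8 bonds to S5, the sulfur of a dimethylsulfamoyl group, and N3 bonds to a second sulfonyl sulfur that leads to a tetrahydropyridine ring bearing a para-fluorophenyl group. The fluorophenyl group sits at the far end of that chain, away from the ring that moves. What happens here is a piperazine ring moving out of its chair. Every bond stays in place, and the sulfonyl groups and the side chain on C7 ride along as the ring folds. Energies and coordinates were computed with OrbMol v2 (a neural network potential). Which way do the substituents on C7 and N8 point at the start? What form does the ring reach? How do the bond angles around N3 and N8 change along the way? How much energy does the passage cost, and how do its two ends compare? The chair is the one in which C1 on C7 is equatorial and S5 on N8 is equatorial. The ring starts as a chair and finishes as a boat-like form. In the chair the sum of the three bond angles at N3 is about 345°, at the top 346°, in the boat-like form about 350°. The total of the bond angles around N8 reads 349° at the top, against about 335° in the chair and about 355° in the boat-like form. The potential was trained to match ωB97M-V with def2-TZVPD. The energies follow the same three points, in the chair, at the top and in the boat-like form. Energies are gas-phase electronic energy, measured from the first minimum. The passage involves a climb of 7.5 kcal/mol to the saddle point and a barrier of 6.1 kcal/mol for the way back. The path started from a single initial conformer. Counted from the start, the final form is 1.4 kcal/mol higher. Other ways out of this chair, and the other chair, were not computed.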